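The drawn structures come first: `N([C@H:4]1[C:2](=[CH:9]C(=CC1)Cl)F)c1[nH]c([nH]c(=O)c1)=O.[N:5]1([O:7])C(c2c(C1=O)cccc2)=O>>O=c1[nH]c(=O)[nH]c(N[C:4]2CC=C([CH:9]=[C:2]2F)Cl)c1.c12ccccc2C(=O)[N:5]([OH:7])C1=O`. In the substrate, C4 belongs to a six-membered carbon ring and carries H4, an amino nitrogen and C2. C2 bears fluorine and is doubly bonded to C9, and C9 is joined to the ring carbon that bears chlorine. The amino nitrogen links this ring to a second six-membered ring, which holds two carbonyl groups and two nitrogens that each carry hydrogen. In the phthalimide oxyl, O7 sits on N5, and N5 stands between the two carbonyl groups of a five-membered ring fused to a benzene ring. The labels show where H4 goes: C4-H4 breaks and H4-O7 forms. In the products, C4 carries no hydrogen and O7 carries the former H4.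

In kind, the step is a hydrogen atom transfer to the phthalimide N-oxyl radical.

The forecaster was given the structures, the changing bonds, the method and what was asked, but no number. The forecaster reasoned that C4 would be an unusually good hydrogen donor. It reasoned that the lone pair of the amino nitrogen would stabilise the developing radical. It mistakenly expected the odd electron to spread over C2, C9 and the chlorine-bearing carbon, whereas the carbons that share it in this pentadienyl radical are C4, C9 and the CH beyond the chlorine-bearing carbon. The forecaster expected the fluorine and the chlorine to change this only modestly. The forecaster judged the carbon-hydrogen bond to be much weaker than the oxygen-hydrogen bond of the hydroxy imide, and it expected a clearly exothermic step. It argued that the electrophilic oxyl should suit the amino carbon through polar stabilisation of the transition state. The forecaster inferred its barrier from these factors, and it expected the free energy correction to be small. For the geometry, the forecaster reasoned that an exothermic step should have an early transition state. It expected proton-like transfers between heavy atoms to remain fairly central, and it expected H4 to sit slightly closer to C4 than to O7.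

Numbers mean gas-phase free energy (298 K, 1 atm, low modes treated after Grimme), measured from the two partners' complex. The energies and coordinates are those of OrbMol v2 (a neural network potential). The potential mimics ωB97M-V/def2-TZVPD. Every electronic energy carries a correction from a small network trained on similar steps at the potential's target DFT level.

The balance of the step as a whole is a -8.8 kcal/mol reaction energy from the first minimum to the last, with the products still together as one complex. For the hydrogen transfer itself, the computation finds an activation barrier of 15.0 kcal/mol. The blind forecast of 9.0 kcal/mol for the barrier came out 6.0 kcal/mol too low. The barrier counts from one conformer and arrangement of the partners, and a lower one may exist.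

The geometries come next, beginning with the bond that breaks. The substrate has C4-H4 of length 1.09 Å at the reactant end, and the saddle point has C4-H4 at 1.27 Å at the saddle. The forecast of 1.25 Å for C4-H4 came out 0.02 Å too short.

The neighbouring bonds differ between the pictures as well. The ring bond C4-C2 shows C4-C2 at 1.51 Å at the path's start, a C4-C2 distance of 1.47 Å in the transition state and a C4-C2 distance of 1.36 Å at the product end of the path. The ring bond C9-C2 shows C9-C2 measuring 1.33 Å at the path's reactant end, a C9-C2 distance of 1.34 Å at the transition state and a C9-C2 distance of 1.40 Å in the path's last minimum. On the oxyl side, the computed structures show N5-O7 of length 1.25 Å at the reactant end of the path, an N5-O7 distance of 1.32 Å in the transition structure and an N5-O7 distance of 1.37 Å at the product end.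

The bond that forms remains. The hydroxy imide has H4-O7 measuring 0.98 Å at the path's end, and the saddle point has H4-O7 measuring 1.30 Å in the transition structure. The guess of 1.31 Å for H4-O7 lay 0.01 Å too long. The drawing leaves out a hydrogen bond from a hydrogen on nitrogen that stays on its atom to a carbonyl oxygen (two bonds from N5), present at all three points. Not drawn is a hydrogen bond at the end, from the former H4 to a nitrogen (one bond from C4). The correction enters the electronic energy only, and the thermal terms are the potential's own.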